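What sits on the reacting atoms? In the azide `CC[N:4]=[N+:5]=[N-:3]` the ethyl group hangs on N4, N5 is the central nitrogen with the formal positive charge, and N3 is the free end with the formal negative charge. In the alkyne `COC(=O)[C:9]#[C:6]C(F)(F)F` C9 bears the methyl ester group and C6 bears the trifluoromethyl group.

Which bonds must change? N4-C6 forms and N3-C9 forms, and the reacting atoms make a ring of five atoms at the transition state. The product is `CCn1nnc(C(=O)OC)c1C(F)(F)F`.

What would one say from the structures alone? The forecaster reasoned that both groups on the alkyne pull its empty orbital down and that the barrier should sink with it. It thought that this orientation is probably the less good of the two, so it expected a penalty on the barrier. The forecaster argued that the ethyl group and the trifluoromethyl group meeting at the new bond would push the same way. For the reaction energy, the forecaster reasoned that trading two pi bonds for two sigma bonds in a triazole ring should release a great deal of energy.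

How is the energy counted? As a convention, what follows is electronic energy at ωB97M-V/def2-TZVP on geometries from B3LYP-D3(BJ)/def2-SVP in the gas phase wherever nothing else is named, with each barrier counted from the separated molecules.

How high is the saddle point? The calculation finds an 11.1 kcal/mol barrier in electronic energy above the separated molecules at ωB97M-V/def2-TZVP//B3LYP-D3(BJ)/def2-SVP in the gas phase. The blind forecast of 18.5 kcal/mol for the barrier in electronic energy above the separated molecules at ωB97M-V/def2-TZVP//B3LYP-D3(BJ)/def2-SVP in the gas phase lies 7.4 kcal/mol over the calculated value. On the energy of the product side, the blind forecast of -63.0 kcal/mol for the reaction energy in electronic energy between the separate, relaxed molecules of the two sides at ωB97M-V/def2-TZVP//B3LYP-D3(BJ)/def2-SVP in the gas phase lies 18.3 kcal/mol over the calculated value.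

What does the kind of energy do to this number? With vibrations included, going from electronic energy to electronic energy with zero-point energy at B3LYP-D3(BJ)/def2-SVP in the gas phase moves the barrier, counted from the separated molecules, by 0.7 kcal/mol, which counts as about the same. As for the enthalpy, going from electronic energy to enthalpy at B3LYP-D3(BJ)/def2-SVP in the gas phase moves the barrier, counted from the separated molecules, by 0.3 kcal/mol, which counts as about the same. Then comes the free energy, where going from electronic energy to free energy (harmonic, 1 atm) at B3LYP-D3(BJ)/def2-SVP in the gas phase raises the barrier, counted from the separated molecules, by 15.4 kcal/mol.

What is the treatment of low modes after Grimme? Each vibration's entropy is placed between that of a harmonic oscillator and that of a free rotor, the softer the vibration the closer to the rotor, while zero-point energy and enthalpy stay harmonic. With it, going from electronic energy to free energy (low modes after Grimme, 1 atm) at B3LYP-D3(BJ)/def2-SVP in the gas phase raises the barrier, counted from the separated molecules, by 15.2 kcal/mol.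

What of the standard state? The harmonic treatment yields a 24.6 kcal/mol barrier in free energy (harmonic, 1 M) above the separated molecules at ωB97M-V/def2-TZVP//B3LYP-D3(BJ)/def2-SVP in the gas phase.

From where else can one count? The two partners form a complex, and from it the same saddle point stands as a 16.8 kcal/mol barrier in electronic energy above the complex of the two partners at ωB97M-V/def2-TZVP//B3LYP-D3(BJ)/def2-SVP in the gas phase.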